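If I swap the group on the imine nitrogen, how much does the transfer of two hydrogens from an amine-borane care?

Start with what is drawn, taking the isopropyl member: `C1CC1[NH2+:7][BH3-:8].CC(C)[N:9]=[CH2:1]>>C1CC1[NH:7][BH2:8].CC(C)[NH:9][CH3:1]`. The boron partner `[BH3-:8][NH2+:7]C1CC1` is the same in all five members. It has a cyclopropyl group on N7, a formal positive charge on N7 and a formal negative charge on B8, and it ends up as the neutral `[BH2:8][NH:7]C1CC1`. The other partner, `[CH2:1]=[N:9]C(C)C`, ends up as the amine `[CH3:1][NH:9]C(C)C`. Two hydrogens change hands: H7 goes from N7 to N9, and H8 goes from B8 to C1. In terms of bonds, H7-N9 and H8-C1 form, H7-N7 and B8-H8 break, and C1-N9 drops to a single bond.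

What differs from member to member is the group on N9, the atom that takes up H7. That group is bonded straight to a reacting atom and stands two bonds from C1. Beside the isopropyl partner stand `C=NCOC` for methoxymethyl, `C=NC1CCC1` for cyclobutyl, `C=NCCC` for propyl and `C=NC1CC1` for cyclopropyl.

I sort them by what I can see. In the isopropyl, cyclobutyl and cyclopropyl partners, the carbon on N9 bears two further carbons and one hydrogen. In the propyl and methoxymethyl partners, that carbon is a methylene carbon. Two of the groups are rings, with four carbons in cyclobutyl and three in cyclopropyl. Methoxymethyl is the one group that brings an oxygen, and that oxygen is bonded to the carbon on N9. Three questions come out of this sorting. Does a ring change the barrier? Does branching at that carbon? Does the oxygen?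

Now for the energies. The level is ωB97M-V/def2-TZVP//B3LYP-D3(BJ)/def2-SVP in the gas phase, the energies are given in electronic energy and a barrier is counted from the separated molecules, unless something else is named. The lowest barrier in electronic energy above the separated molecules at ωB97M-V/def2-TZVP//B3LYP-D3(BJ)/def2-SVP in the gas phase in the series is 10.2 kcal/mol, for the methoxymethyl member. The branched open chain comes in with a barrier of 13.1 kcal/mol in electronic energy above the separated molecules at ωB97M-V/def2-TZVP//B3LYP-D3(BJ)/def2-SVP in the gas phase for the isopropyl member. The four-carbon ring carries a barrier of 12.5 kcal/mol in electronic energy above the separated molecules at ωB97M-V/def2-TZVP//B3LYP-D3(BJ)/def2-SVP in the gas phase for the cyclobutyl member. The straight chain and the three-carbon ring go side by side: the barrier in electronic energy above the separated molecules at ωB97M-V/def2-TZVP//B3LYP-D3(BJ)/def2-SVP in the gas phase for the propyl member, 12.0 kcal/mol, is lower than that for the cyclopropyl member, 13.2 kcal/mol. Across the five members, the calculation has a range of 3.0 kcal/mol between the lowest and the highest value of the barrier in electronic energy above the separated molecules at ωB97M-V/def2-TZVP//B3LYP-D3(BJ)/def2-SVP in the gas phase in the series.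

A barrier tells me about the climb. What about the overall change from starting materials to products? Does that energy move from member to member along with the barrier? In rising order of the reaction energy in electronic energy between the separate, relaxed molecules of the two sides at ωB97M-V/def2-TZVP//B3LYP-D3(BJ)/def2-SVP in the gas phase: the methoxymethyl member, -31.7 kcal/mol; the cyclobutyl member, -30.4 kcal/mol, and the cyclopropyl member, -29.7 kcal/mol, and the propyl member, -29.7 kcal/mol, and the isopropyl member, -29.5 kcal/mol, about the same.

Next comes the saddle point itself, where both hydrogens are in transit. The bond orders are of Wiberg's kind, in the IAO basis, at B3LYP-D3(BJ)/def2-SVP. The transition state is early in all five members.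

Where does H7 stand between its old nitrogen and its new one? The optimised structures have an H7-N7 distance of 1.24 Å at the transition state of the isopropyl member, an H7-N7 distance of 1.19 Å at the transition state of the methoxymethyl member and an H7-N7 distance of 1.23 Å at the transition state of the cyclobutyl member. The remaining two have an H7-N7 distance of 1.22 Å at the transition state of the propyl member and an H7-N7 distance of 1.23 Å at the transition state of the cyclopropyl member.

How evenly do the four bonds move? Look at the partner with the oxygen, and take H8 to begin with: H8-C1 has made 42% of its change in bond order at the transition state of the methoxymethyl member, and B8-H8 has made 45% of its change in bond order. At the transition state of the methoxymethyl member, B8-H8 and H8-C1 are about equally far along. Then H7 in that same structure: H7-N9 has made 34% of its change in bond order at the transition state of the methoxymethyl member, and H7-N7 has made 35% of its change in bond order. H7-N7 and H7-N9 are about equally far along at the transition state of the methoxymethyl member.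

The branched open chain gives a plain answer of its own: H7-N9, H8-C1, H7-N7 and B8-H8 are about equally far along at the transition state of the isopropyl member. For the three-carbon ring, I stay with H8, the hydrogen that goes from boron to carbon: H8-C1 has made 40% of its change in bond order at the transition state of the cyclopropyl member, and B8-H8 has made 43% of its change in bond order. B8-H8 and H8-C1 are about equally far along at the transition state of the cyclopropyl member.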